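What can be stated with certainty, and what has to be asked? The drawing comes first: `C[C:5](=[O:7])[C:3](C)=[CH2:4].C1[O:2][CH:8]1[CH3:10]>>C/[C:5]([OH:7])=[C:3](\C)[CH2:4][O:2]C[CH:8]=[CH2:10]`. In `[CH2:4]=[C:3](C)[C:5](C)=[O:7]`, the carbonyl carbon C5 carries the oxygen O7 and a methyl group. Its neighbour C3 carries a second methyl group and is joined by a double bond to the methylene end C4. In `[CH3:10][CH:8]1C[O:2]1`, a three-membered ring holds the oxygen O2, the carbon C8 and an unlabelled methylene carbon. C8 carries the methyl carbon C10, and H10 is one of the hydrogens of that methyl group. The drawn product `[CH2:10]=[CH:8]C[O:2][CH2:4]/[C:3](C)=[C:5](/C)[OH:7]` has one chain through O2: C4 is bonded to O2, O2 keeps its bond to the unlabelled methylene carbon, and C8 and C10 form the vinyl end. C5 now carries a hydroxyl group made of O7 and the former H10.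

Reading the two sides against each other, two bonds form, O2-C4 and H10-O7, and two break, C10-H10 and C8-O2. In the same step, C3-C4 drops to a single bond, C5-O7 drops to a single bond, and C5-C3 and C8-C10 each rise to a double bond. The reacting atoms O2, C4, C3, C5, O7, H10, C10 and C8 form a ring of eight atoms at the transition state.

A drawing fixes where the atoms begin and where they end; it holds no distance and no energy. Two questions stay open. Where on the path does the transition state lie? And do these bonds change together or one after the other?

Each answer needs a measure. For the bonds, by bond order is meant the Wiberg bond order in the IAO basis, by charge the IAO charge. For the energies, what follows is electronic energy at B3LYP-D3(BJ)/def2-SVP in the gas phase wherever nothing else is named, with each barrier counted from the complex of the two partners.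

Now to the molecule. What has to be read at a point on the way are four distances: O2 to C4, O2 to C8, H10 to C10 and H10 to O7. 24% into the stretch of the path in which the bonds change, the electronic energy at B3LYP-D3(BJ)/def2-SVP in the gas phase stands at 29.1 kcal/mol above the complex of the two partners; O2-C4 is 2.02 Å long (bond order 0.17), H10-O7 is 1.73 Å long (0.07), C10-H10 is 1.10 Å long (0.86), C8-O2 is 1.56 Å long (0.83).

Where, then, is the top of the climb? The transition state comes at 62% of the stretch of the path in which the bonds change, and judged by how far the bond changes have come, the transition state is central.

How high does that saddle point stand, and what does a second level of theory say? For the saddle point the calculation has a barrier in electronic energy above the complex of the two partners at B3LYP-D3(BJ)/def2-SVP in the gas phase that comes to 47.8 kcal/mol, and right beside it stands a barrier in electronic energy above the complex of the two partners at ωB97M-V/def2-TZVP//B3LYP-D3(BJ)/def2-SVP in the gas phase that comes to 56.1 kcal/mol.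

Next, the same four distances come up for inspection, with O2 between C4 and C8 and H10 between C10 and O7. 75% into the stretch of the path in which the bonds change, the electronic energy at B3LYP-D3(BJ)/def2-SVP in the gas phase stands at 44.8 kcal/mol above the complex of the two partners; O2-C4 is 1.55 Å long (bond order 0.79), H10-O7 is 1.41 Å long (0.34), C10-H10 is 1.30 Å long (0.52), C8-O2 is 2.01 Å long (0.23).

At 75% of that stretch the path is not yet at its end: the energy there lies 48.5 kcal/mol above the minimum at the product end of the path. The calculation gives a reaction energy of -3.7 kcal/mol in electronic energy between the minima at the two ends of the path at B3LYP-D3(BJ)/def2-SVP in the gas phase.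

What, then, of the second question: in which order do the bonds change? Along the path O2-C4 changes before C10-H10, and along the path H10-O7 lags behind C8-O2. And the two bonds at H10, set against each other? Along the path C10-H10 and H10-O7 change together.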